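Take the step as drawn, and look straight at the groups on its reacting atoms: `CC[C:2]#[N+:9][S-:1].COC(=O)[C:8](C1CC1)=[O:4]>>CC[C:2]1=[N:9][S:1][O:4][C@:8]1(C(=O)OC)C1CC1`. The step drawn here, read from left to right, is a 1,3-dipolar cycloaddition of a nitrile sulfide to a carbonyl group. This way round is one of two ways in which these two partners could add; calculation alone does not settle which way such partners take in an experiment. What sits on each reacting atom? In the first molecule, a chain of three atoms, C2, N9 and S1, carries an ethyl group on C2, and C2 is triple-bonded to N9. N9 bears the formal positive charge, and S1, at the end of the chain, bears the formal negative charge. In the second molecule, C8 is the carbonyl carbon of a ketone: it carries a methyl ester group and a cyclopropyl group, and O4 is its doubly bonded oxygen. Which bonds change? Two bonds form: C2-C8 joins the two carbons, and S1-O4 joins the sulfur to the ketone oxygen. In the same step, C8-O4 drops to a single bond and C2-N9 drops to a double bond. What do you get? You get a neutral five-membered ring of C2, N9, S1, O4 and C8, in which C8 is a stereocentre bearing four single bonds. The geometries come from B3LYP-D3(BJ)/def2-SVP; the barriers, electronic energies in the gas phase, count from the separated molecules. The barrier of this step: 9.9 kcal/mol at B3LYP-D3(BJ)/def2-SVP; 13.5 kcal/mol at B3LYP-D3(BJ)/def2-TZVP; the move, +3.6 kcal/mol. Eight of ten of the 52 steps of its class computed alike show a move between +2.4 kcal/mol and +4.2 kcal/mol, with a median of +3.3 kcal/mol: this step lies inside that span. In eight of ten or more of these steps the class's median, added to the barrier at B3LYP-D3(BJ)/def2-SVP, gave the barrier at B3LYP-D3(BJ)/def2-TZVP to within 0.9 kcal/mol: on a next step of the class computed alike allow for that much. This step's own two misses: 3.6 kcal/mol with nothing added, 0.3 kcal/mol with the median added (13.2 kcal/mol against 13.5 kcal/mol); the second is within the allowance. None of the 52 steps counted is this step.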